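`C[C:10]#[N+:7][CH-:9]/[CH:8]=[C:2](/CC#N)[CH3:1]`

At the reactant end of the path, H1 is bonded to C1, the carbon of a methyl group on C2, and C10 bears no hydrogen. The step as drawn, with labels on the reacting atoms, is `C[C:10]#[N+:7][CH-:9]/[CH:8]=[C:2](/CC#N)[CH3:1]>>C/[CH:10]=[N:7]/[CH:9]=[CH:8]\[C:2](CC#N)=[CH2:1]`. The step drawn here, read from left to right, is a [1,6] shift of hydrogen from a methyl group, cis to the dipole on the far carbon of the vinyl group, to the nitrile carbon of a C-vinyl nitrile ylide, giving a 2-azatriene. In the drawn reactant, C10 carries a methyl group of its own and is triply bonded to N7. N7 bears the positive formal charge and C9, its other neighbour, the negative one. C9 is joined to C8, C8 is doubly bonded to C2, and C2 also carries a cyanomethyl group, drawn alike on both sides. H1 therefore has to pass between the two ends of the chain C1, C2, C8, C9, N7, C10. One bond forms, H1-C10, and one breaks, H1-C1. In the drawn product, C1 is a methylene end, C10 carries the former H1 and is doubly bonded to N7, and neither N7 nor C9 bears a formal charge. Comparing the two drawings, C1-C2 rises to a double bond, C2-C8 drops to a single bond, and C8-C9 rises to a double bond.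

The setting, unless another is named: electronic energy, B3LYP-D3(BJ)/def2-SVP, the gas phase, with a barrier measured from the minimum at the reactant end of the path. Charges are IAO charges and bond orders are Wiberg bond orders in the IAO basis. The atoms to watch along the path are H1, C1 and C10: once 2% of the stretch of the path in which the bonds change lies behind, the electronic energy at B3LYP-D3(BJ)/def2-SVP in the gas phase has come to 5.1 kcal/mol above the minimum at the reactant end of the path; H1-C10 measures 2.14 Å (bond order 0.05), H1-C1 measures 1.12 Å (0.89). Where does the transition state lie? 59% of the stretch of the path in which the bonds change lies before the transition state. What do H1-C10 and H1-C1 show at that point? Once 59% of the stretch of the path in which the bonds change lies behind, the electronic energy at B3LYP-D3(BJ)/def2-SVP in the gas phase has come to 10.6 kcal/mol above the minimum at the reactant end of the path; H1-C10 measures 1.43 Å (bond order 0.38), H1-C1 measures 1.30 Å (0.54). In terms of bond order, the two forming and breaking bonds have made 42% of their change in bond order at the transition state, on average: by that measure (under 40% early, over 60% late) it is central; where it lies on the way, in per cent of the stretch, is another measure. How high does the path stand at that saddle point? The computed path has a barrier of 10.6 kcal/mol in electronic energy above the minimum at the reactant end of the path at B3LYP-D3(BJ)/def2-SVP in the gas phase, and beside it stands a barrier of 12.6 kcal/mol in electronic energy above the minimum at the reactant end of the path at ωB97M-V/def2-TZVP//B3LYP-D3(BJ)/def2-SVP in the gas phase. The path runs in one stage.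

Beyond the saddle point, the same three atoms come back into view: once 75% of the stretch of the path in which the bonds change lies behind, the electronic energy at B3LYP-D3(BJ)/def2-SVP in the gas phase has come to 3.5 kcal/mol above the minimum at the reactant end of the path; H1-C10 measures 1.15 Å (bond order 0.74), H1-C1 measures 1.64 Å (0.17). The path goes on beyond the point at 75% of that stretch: the energy there is still 19.9 kcal/mol above the minimum at the product end of the path. The calculation gives a reaction energy of -16.4 kcal/mol in electronic energy between the minima at the two ends of the path at B3LYP-D3(BJ)/def2-SVP in the gas phase.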